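Opening thought on seeing `CC[N+:6](=[CH2:1])[O-:8].C[C:3](CO)=[CH2:9]>>CC[N:6]1[CH2:1][CH2:9][C@:3](C)(CO)[O:8]1`: two small molecules, one new ring. As drawn, from left to right, this step is a 1,3-dipolar cycloaddition of a nitrone to an alkene. For the names used below, partner A is `[CH2:1]=[N+:6]([O-:8])CC`, which bears C1, N6 and O8, and partner B is `[CH2:9]=[C:3](C)CO`, which bears C3 and C9.

Reading the drawing, two bonds form, C1-C9 and O8-C3. C1-N6 drops to a single bond, and C9-C3 drops to a single bond as well. In partner A, C1 and O8 sit on either side of N6, and in partner B, C3 and C9 are the two ends of the double bond. The product ring holds five atoms: N6, C1, C9, C3 and O8. Both ends of the new carbon-carbon bond are plain methylene carbons. C3 bears a methyl group and a hydroxymethyl group, and N6 keeps its ethyl group.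

A forecaster looking at this sketch would start with the two new bonds. The forecaster reasoned that C1-C9 should run ahead because it joins two open carbons. It expected O8-C3 to stay the longer contact at the saddle point because C3 carries two substituents, and it assumed that oxygen-carbon bond making should trail. The forecaster judged the nitrone unactivated and the alkene only mildly electron-rich, and it expected the barrier to start from that. It reasoned that counting from the complex in free energy would add a cost for the lost rotational freedom of the two fragments. The forecaster reasoned that a clearly exothermic reaction with both bonds well on the way should put the transition state in the central region.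

Now the saddle point from the calculation, an endo structure by the methyl group on the alkene, with a ring of five reacting atoms. On the carbon side the optimised structure has a C1-C9 distance of 2.14 Å at the transition state. The forecast of 2.15 Å for C1-C9 is 0.01 Å longer than the calculated value and counts as a hit. On the oxygen side the structure shows an O8-C3 distance of 2.23 Å. The forecast of 2.35 Å for O8-C3 is 0.12 Å longer than the calculated value and counts as a hit. For a sense of scale, the finished ring carries a C1-C9 distance of 1.54 Å at the product end of the path and an O8-C3 distance of 1.47 Å.

The next question is how much bonding has moved. Bond orders are Wiberg bond orders in the IAO basis and charges are IAO charges, at B3LYP-D3(BJ)/def2-SVP. The two new bonds stand at a bond order of 0.42 for C1-C9 at the transition state and a bond order of 0.28 for O8-C3. The bonds that were there from the start show a bond order of 1.37 for C1-N6, a bond order of 1.50 for C9-C3 and a bond order of 1.18 for N6-O8. How far along is that? C1-C9 has covered 42% of the way to its product bond order, and O8-C3 has covered 31% of the way to its product bond order. The calculation rates the pair with a synchronicity of 0.85 at the transition state, and along the path the bonds change in one stage. On average the two forming bonds stand at 36% of their change in bond order at the transition state. The blind forecast that the transition state would be central does not hold: the saddle point is early.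

Charge between the two molecules comes next. At the saddle point, partner A has taken up 0.03 e of charge at the transition state, and partner B has given up 0.03 e of charge at the transition state. Atom by atom, the structure pairs C1 with a charge of -0.24 e at the reactant end of the path with C1 with a charge of -0.17 e at the transition state. The oxygen end has O8 with a charge of -0.50 e at the reactant end of the path and O8 with a charge of -0.49 e at the transition state.

Energies are the part a chemist plans around. Here the level is ωB97M-V/def2-TZVP//B3LYP-D3(BJ)/def2-SVP in the gas phase, energies are told in free energy (harmonic, 1 atm) and a barrier is measured from the complex of the two partners, save where something else is named. Start with the orbitals of the two molecules. Partner A carries the HOMO of partner A at -6.0 eV at B3LYP-D3(BJ)/def2-SVP and the LUMO of partner A at -0.6 eV at B3LYP-D3(BJ)/def2-SVP. Partner B carries the HOMO of partner B at -7.0 eV at B3LYP-D3(BJ)/def2-SVP and the LUMO of partner B at 0.1 eV at B3LYP-D3(BJ)/def2-SVP. Across the pair there stand a gap of 6.2 eV from the HOMO of partner A to the LUMO of partner B at B3LYP-D3(BJ)/def2-SVP and a gap of 6.4 eV from the HOMO of partner B to the LUMO of partner A at B3LYP-D3(BJ)/def2-SVP.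

What does it cost to bend the two molecules into shape for the new bonds? The electronic distortion energy of partner A at B3LYP-D3(BJ)/def2-SVP in the gas phase, 16.6 kcal/mol, is larger than that of partner B, 9.2 kcal/mol. The pull between the bent partners belongs in the same account. The 16.6 kcal/mol of electronic energy to distort partner A, the 9.2 kcal/mol of electronic energy to distort partner B and the electronic interaction energy of -22.7 kcal/mol between them add up to the barrier of 3.1 kcal/mol in electronic energy above the separated molecules at B3LYP-D3(BJ)/def2-SVP in the gas phase.

The end of the path comes next, and the calculation gives a -22.5 kcal/mol reaction energy in free energy (harmonic, 1 atm) between the minima at the two ends of the path at ωB97M-V/def2-TZVP//B3LYP-D3(BJ)/def2-SVP in the gas phase. Then the climb itself, which the calculation puts at a 21.5 kcal/mol barrier in free energy (harmonic, 1 atm) above the complex of the two partners at ωB97M-V/def2-TZVP//B3LYP-D3(BJ)/def2-SVP in the gas phase. The blind forecast of 19.0 kcal/mol for the barrier in free energy (harmonic, 1 atm) above the complex of the two partners at ωB97M-V/def2-TZVP//B3LYP-D3(BJ)/def2-SVP in the gas phase lies 2.5 kcal/mol under the calculated value.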